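`CC(C)[C:8]#[N+:7][O-:3].C/[CH:4]=[CH:1]/C(F)(F)F`

Two bonds have to be made: C8-C1 forms and O3-C4 forms. Nothing is broken outright. The partners are `CC(C)[C:8]#[N+:7][O-:3]`, with an isopropyl group on C8, and `C/[CH:4]=[CH:1]/C(F)(F)F`, where C1 carries the trifluoromethyl group and C4 a methyl group. In the drawn structures C8-N7 drops to a double bond and C1-C4 drops to a single bond. The product is `CC(C)[C:8]1=[N:7][O:3][C@H:4](C)[C@H:1]1C(F)(F)F`. At the saddle point the reacting atoms form a ring of five.

How high is the barrier of this ring closure? And how does that figure depend on the kind of energy quoted and on the starting point chosen for the count?

A convention comes before any figure: barriers are counted from the separated molecules; unless something else is named they are given in electronic energy, in the gas phase, at ωB97M-V/def2-TZVP//B3LYP-D3(BJ)/def2-SVP. On that footing the calculation gives an 11.4 kcal/mol barrier in electronic energy above the separated molecules at ωB97M-V/def2-TZVP//B3LYP-D3(BJ)/def2-SVP in the gas phase.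

Now the kind of energy, one correction at a time. Zero-point energy is the vibrational energy that a molecule keeps even at absolute zero. With it included the saddle point stands at a 12.3 kcal/mol barrier in electronic energy with zero-point energy above the separated molecules at ωB97M-V/def2-TZVP//B3LYP-D3(BJ)/def2-SVP in the gas phase. The enthalpy version is an 11.7 kcal/mol barrier in enthalpy above the separated molecules at ωB97M-V/def2-TZVP//B3LYP-D3(BJ)/def2-SVP in the gas phase. What does the free energy do to the same saddle point? The harmonic treatment yields a 25.8 kcal/mol barrier in free energy (harmonic, 1 atm) above the separated molecules at ωB97M-V/def2-TZVP//B3LYP-D3(BJ)/def2-SVP in the gas phase. For the size of that move, going from electronic energy to free energy (harmonic, 1 atm) at B3LYP-D3(BJ)/def2-SVP in the gas phase raises the barrier, counted from the separated molecules, by 14.4 kcal/mol. When the soft vibrations are handled after Grimme, the result is a 26.3 kcal/mol barrier in free energy (low modes after Grimme, 1 atm) above the separated molecules at ωB97M-V/def2-TZVP//B3LYP-D3(BJ)/def2-SVP in the gas phase. The standard state is the next choice to make. With the same handling of the soft vibrations, the other standard state leads to a 24.4 kcal/mol barrier in free energy (low modes after Grimme, 1 M) above the separated molecules at ωB97M-V/def2-TZVP//B3LYP-D3(BJ)/def2-SVP in the gas phase.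

From where is the climb counted? The two partners can meet and form a complex, and that complex is a starting point of its own. Seen from there, the optimised structures lead to an 18.1 kcal/mol barrier in electronic energy above the complex of the two partners at ωB97M-V/def2-TZVP//B3LYP-D3(BJ)/def2-SVP in the gas phase. The free energy from this zero is a 19.9 kcal/mol barrier in free energy (low modes after Grimme, 1 atm) above the complex of the two partners at ωB97M-V/def2-TZVP//B3LYP-D3(BJ)/def2-SVP in the gas phase. How far apart do the two zeros lie at the level of the geometries? There, counted from the complex of the two partners the barrier in electronic energy at B3LYP-D3(BJ)/def2-SVP in the gas phase is 9.4 kcal/mol higher than counted from the separated molecules. One caution: in a basis of this size each partner borrows the other's basis functions once the two are close, which lowers the complex and the transition state by a few kcal/mol against the separated molecules (basis-set superposition).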